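`C[c:6]1[n:5][n:9](-c2cccc(OC(F)(F)F)c2)[c:2](=O)[o:3]1`

The bonds to break are C6-O3 and N9-C2, and every other bond that changes joins atoms already bonded in the reactant: read the labels in `C[c:6]1[n:5][n:9](-c2cccc(OC(F)(F)F)c2)[c:2](=O)[o:3]1>>C[C:6]#[N+:5][N-:9]c1cccc(OC(F)(F)F)c1.O=[C:2]=[O:3]`. As drawn, from left to right, this step is a loss of carbon dioxide from a 1,3,4-oxadiazol-2(3H)-one to a nitrile imine.

What are you looking at on the left? `C[c:6]1[n:5][n:9](-c2cccc(OC(F)(F)F)c2)[c:2](=O)[o:3]1` is built on a five-membered ring with two nitrogens, one oxygen and two carbons in it. Walk round it with the labels: C6 is bonded to N5, N5 to N9, N9 to C2, C2 to O3, and O3 back to C6. C2 is a carbonyl carbon, so it carries an oxygen outside the ring as well as its bond to the ring oxygen O3.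

What does each reacting atom bear? C6 bears a methyl group. N9 bears a phenyl ring, and that ring has a trifluoromethoxy group in the meta position. N5 and O3 carry nothing beyond their ring neighbours.

Where do the two breaks fall? C6-O3 and N9-C2 are the two ring bonds on either side of the C2-O3 unit. Cut both, and the ring splits into two parts: C2 and O3 in one, C6, N5 and N9 in the other. The methyl group and the aryl ring stay with C6 and N9, and the carbonyl oxygen stays with C2.

Now go atom by atom. C6 loses O3 and keeps N5 and its methyl group. N9 loses C2 and keeps N5 and its aryl ring. C2 loses N9 and keeps both oxygens. O3 loses C6 and keeps C2. N5 is the one ring atom that keeps both of its neighbours.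

And what stands on the right? You see two molecules. `O=[C:2]=[O:3]` is carbon dioxide: it holds C2, O3 and the former carbonyl oxygen, and C2-O3 rises to a double bond. `C[C:6]#[N+:5][N-:9]c1cccc(OC(F)(F)F)c1` is the nitrile imine, an open chain: the methyl group on C6, then C6-N5 drawn as a triple bond, then N9 with its aryl ring. N5 carries a formal positive charge and N9 a formal negative charge. The nitrile imine is neutral overall, its two formal charges being of opposite sign.

How far a bond has come means the share that it has made of its change in Wiberg bond order between the path's two ends; energies are electronic, at B3LYP-D3(BJ)/def2-SVP, in the gas phase, counted from the minimum at the reactant end of the path. 53.8 kcal/mol is the barrier, +37.3 kcal/mol the reaction energy. The saddle point has C6-O3 at 2.28 Å (bond order 0.15) and N9-C2 at 1.77 Å (bond order 0.52). At the saddle point the two breaking bonds have come 70% of their way on the mean; its class, 44 steps computed alike, has a median of 70%, with eight of ten from 68% to 70%: this step lies at the upper edge of that span, within a point of its end. These steps split at their median reaction energy, +37.1 kcal/mol: the less uphill half has its saddle points at a median of 70%, the other half at 70%: within a point of each other: in this class the two halves do not part; this step is of the more uphill half. Its class beside two others computed alike, in the order of their median reaction energies; each gives that median and the median of how far the bonds have come at the saddle points: 229 steps of the kind a diimide reduction of an alkene: -71.4 kcal/mol, 21%; 68 steps of the kind a [2+2] cycloaddition of two ketenes to a cyclobutane-1,3-dione: -27.8 kcal/mol, 39%; this step's own class, 44 steps: +37.1 kcal/mol, 70%. In 98 of every 100 steps of this step's class the bond that stands in C6-O3's place is further along at the saddle point than the one in N9-C2's, in 0 the other way round; in 2 the two are level or no call can be made; in this step C6-O3 is the further along. A next step of this step's class has 2 points to allow for around the class's median: eight of ten or more of its steps keep within that.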